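Let us start at the board with the chloro compound, `C[C:9]1(C)[O:7][CH:4]=[C:2]1Cl`, and beside it the fluoro compound, `C[C:9]1(C)[O:7][CH:4]=[C:2]1F`. The drawing shows a four-membered ring of one oxygen and three carbons, with a double bond inside it and two methyl groups on one ring carbon. Going by the labels, C9 carries the two methyl groups and is joined to O7 and to C2; O7 is joined to C4; C4 and C2 share the double bond. The group we vary sits on C2.

Now we write the step out for the chloro member: `C[C:9]1(C)[O:7][CH:4]=[C:2]1Cl>>C[C:9](C)=[C:2](Cl)[CH:4]=[O:7]`. O7-C9 breaks, and the ring opens. O7-C4 rises to a double bond, C2-C9 rises to a double bond, and C4-C2 drops to a single bond.

Where does the varied group stand relative to all this? The bond that breaks runs from O7 to C9, and C2 is neither of its ends. C2 is the neighbour of C9: the group stands next to an atom that loses a bond, on a carbon whose two ring bonds both change order.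

That leaves us with open questions. What does swapping one group for the other do to the barrier? What happens at the saddle point: how far has O7-C9 come, and what charge stands on C9? And where does each step end?

One convention for all that follows: the level is ωB97M-V/def2-TZVP//B3LYP-D3(BJ)/def2-SVP in the gas phase and the energies are given in electronic energy, unless something else is named; a barrier is counted from the reactant at its lowest located minimum. Now the barrier. Going from the fluoro member to the chloro member lowers the barrier in electronic energy above the reactant at its lowest located minimum at ωB97M-V/def2-TZVP//B3LYP-D3(BJ)/def2-SVP in the gas phase by 1.1 kcal/mol, from 29.6 kcal/mol to 28.5 kcal/mol.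

Next we put the two saddle points side by side. For these structures, the bond orders are of Wiberg's kind, in the IAO basis and the charges are IAO charges, at B3LYP-D3(BJ)/def2-SVP. As for position on the path, the transition state is central in both members. The one bond that breaks as drawn is O7-C9, and O7 is one of its ends. How has that bond come along in each member, and what does O7 carry? The two members are about the same in the share of its change in bond order that O7-C9 has made and the charge on O7, all at the transition state.

The other end of that bond is C9, the atom next to the varied group. What charge stands there at each saddle point? The charge on C9 at the transition state of the fluoro member, 0.23 e, is more negative than that at the transition state of the chloro member, 0.26 e.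

Now the other end of the path, where the ring has opened to `CC(C)=C(Cl)C=O` and `CC(C)=C(F)C=O`. Where does each step end? The reaction energy in electronic energy between the separate, relaxed molecules of the two sides at ωB97M-V/def2-TZVP//B3LYP-D3(BJ)/def2-SVP in the gas phase for the fluoro member, -27.4 kcal/mol, is lower than that for the chloro member, -21.9 kcal/mol.

We write one further pair of barriers beside the first. The barrier in electronic energy above the reactant at its lowest located minimum at B3LYP-D3(BJ)/def2-SVP in the gas phase for the chloro member, 24.6 kcal/mol, is lower than that for the fluoro member, 25.7 kcal/mol.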